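Read from left to right, `CC(C)[C:10](=[O:7])[CH:1]=[C:9]=[O:8].[CH2:2]=[O:3]>>CC(C)[C:10]1=[CH:1][C:9](=[O:8])[O:3][CH2:2][O:7]1` puts an isopropyl group on C10, which also carries the carbonyl oxygen O7 and is joined through C1 to the ketene carbon C9 with its oxygen O8; the partner is formaldehyde, with hydrogens alone on its carbon C2 and with O3 as its oxygen. As drawn, from left to right, this step is a [4+2] cycloaddition of an alpha-oxoketene with a carbonyl compound to a 1,3-dioxin-4-one.

O7-C2 forms and C9-O3 forms. C10-C1 rises to a double bond, while O7-C10, C1-C9 and C2-O3 each drop to a single bond. The product `CC(C)C1=CC(=O)OCO1` holds a six-membered ring.

The forecaster reasoned that the ketene carbon C9 would be strongly electrophilic and that O3 would be the nucleophilic end of formaldehyde. It reasoned that O7 would be nucleophilic enough to attack C2. The forecaster expected the in-plane orbitals at C9 to take the attack, so that the distortion cost should stay small. The forecaster expected these features to keep the barrier low. For the energy of the whole step, the forecaster reasoned that two pi bonds would be traded for two sigma carbon-oxygen bonds. It expected the step to be exothermic, and it thought the lost conjugation would offset part of that.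

For what follows, energies are given in electronic energy at ωB97M-V/def2-TZVP//B3LYP-D3(BJ)/def2-SVP in the gas phase, unless something else is named, and a barrier is counted from the separated molecules. Here the calculation finds a 3.0 kcal/mol barrier in electronic energy above the separated molecules at ωB97M-V/def2-TZVP//B3LYP-D3(BJ)/def2-SVP in the gas phase. The blind forecast of 9.0 kcal/mol for the barrier in electronic energy above the separated molecules at ωB97M-V/def2-TZVP//B3LYP-D3(BJ)/def2-SVP in the gas phase was 6.0 kcal/mol too high.

Vibrations enter next, and the step then shows a 5.4 kcal/mol barrier in electronic energy with zero-point energy above the separated molecules at ωB97M-V/def2-TZVP//B3LYP-D3(BJ)/def2-SVP in the gas phase. Thermal terms come in with a 4.4 kcal/mol barrier in enthalpy above the separated molecules at ωB97M-V/def2-TZVP//B3LYP-D3(BJ)/def2-SVP in the gas phase. The quantity of activation that enters a rate compares the saddle point with the state from which the count starts, thermal and entropy terms included. Its first form comes to a 16.4 kcal/mol barrier in free energy (harmonic, 1 atm) above the separated molecules at ωB97M-V/def2-TZVP//B3LYP-D3(BJ)/def2-SVP in the gas phase. The treatment of the low modes enters with a 16.8 kcal/mol barrier in free energy (low modes after Grimme, 1 atm) above the separated molecules at ωB97M-V/def2-TZVP//B3LYP-D3(BJ)/def2-SVP in the gas phase. The standard state comes next, with a 14.5 kcal/mol barrier in free energy (harmonic, 1 M) above the separated molecules at ωB97M-V/def2-TZVP//B3LYP-D3(BJ)/def2-SVP in the gas phase and a 14.9 kcal/mol barrier in free energy (low modes after Grimme, 1 M) above the separated molecules at ωB97M-V/def2-TZVP//B3LYP-D3(BJ)/def2-SVP in the gas phase.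

All of these start at the separated molecules. The other starting point is the complex of the two partners, the minimum at the reactant end of the path. That zero yields an 8.1 kcal/mol barrier in electronic energy above the complex of the two partners at ωB97M-V/def2-TZVP//B3LYP-D3(BJ)/def2-SVP in the gas phase. On the same footing stands a 10.9 kcal/mol barrier in free energy (low modes after Grimme, 1 atm) above the complex of the two partners at ωB97M-V/def2-TZVP//B3LYP-D3(BJ)/def2-SVP in the gas phase. Counted from the complex of the two partners the barrier in electronic energy at B3LYP-D3(BJ)/def2-SVP in the gas phase is 6.4 kcal/mol higher than counted from the separated molecules. The depth of the complex is no sharp number here: in a double-zeta basis close partners borrow each other's basis functions, and that lowers both the complex and the transition state by a few kcal/mol against the separated molecules.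

The path ends in the product. The step has a reaction energy in electronic energy between the minima at the two ends of the path at ωB97M-V/def2-TZVP//B3LYP-D3(BJ)/def2-SVP in the gas phase that comes to -30.8 kcal/mol. It also has a reaction energy in electronic energy between the separate, relaxed molecules of the two sides at ωB97M-V/def2-TZVP//B3LYP-D3(BJ)/def2-SVP in the gas phase that comes to -36.0 kcal/mol. The blind forecast of -30.0 kcal/mol for the reaction energy in electronic energy between the separate, relaxed molecules of the two sides at ωB97M-V/def2-TZVP//B3LYP-D3(BJ)/def2-SVP in the gas phase was 6.0 kcal/mol too high.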